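What sits on the reacting atoms? In `C/[CH:7]=[CH:6]/[CH:9]=[CH:3]/C` the chain ends C3 and C7 each carry a methyl group, and C6 and C9 carry only hydrogen. In `C1COC([CH:4]=[O:5])O1` the carbonyl carbon C4 carries a dioxolane ring and a hydrogen, and O5 carries nothing else. The step as drawn is `C/[CH:7]=[CH:6]/[CH:9]=[CH:3]/C.C1COC([CH:4]=[O:5])O1>>C[C@H:7]1[CH:6]=[CH:9][C@@H:3](C)[O:5][C@@H:4]1C1OCCO1`. As drawn, from left to right, this step is a hetero-Diels-Alder reaction of a diene with a heterodienophile.

Which bonds change? C7-C4 and C3-O5 form. C6-C9 rises to a double bond, while C7-C6, C9-C3 and C4-O5 each drop to a single bond. The new ring holds C3, C9, C6, C7, C4 and O5.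

What would one expect from these structures? The forecaster reasoned that an aldehyde without an acid catalyst would be a weak partner. It expected the dioxolane group to lower the acceptor orbital of the carbonyl group only slightly. The forecaster judged that the two methyl groups would help the pairing a little. It expected the uncatalysed step to remain hard in the gas phase. For the reaction energy the forecaster reasoned that two new sigma bonds should outweigh the two pi bonds lost. It expected the strong carbonyl pi bond to leave less energy released than in an all-carbon cycloaddition.

How high is the barrier? Throughout, unless something else is named, barriers are counted from the separated molecules and given in electronic energy, in the gas phase, at ωB97M-V/def2-TZVP//B3LYP-D3(BJ)/def2-SVP. The transition state computed for this step is the exo one; the endo one lies lower in energy. The calculation gives an 18.0 kcal/mol barrier above the separated molecules, in electronic energy at ωB97M-V/def2-TZVP//B3LYP-D3(BJ)/def2-SVP in the gas phase. The blind forecast of 30.0 kcal/mol for the barrier in electronic energy above the separated molecules at ωB97M-V/def2-TZVP//B3LYP-D3(BJ)/def2-SVP in the gas phase lies 12.0 kcal/mol over the calculated value.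

What does the kind of energy do to that figure? Zero-point energy comes in first, with a 20.3 kcal/mol barrier above the separated molecules, in electronic energy with zero-point energy at ωB97M-V/def2-TZVP//B3LYP-D3(BJ)/def2-SVP in the gas phase. Enthalpy comes next, with a 19.2 kcal/mol barrier above the separated molecules, in enthalpy at ωB97M-V/def2-TZVP//B3LYP-D3(BJ)/def2-SVP in the gas phase. The free energy of activation is the free energy of the saddle point minus that of the starting species, the quantity that enters a rate. Here the step shows a 34.0 kcal/mol barrier above the separated molecules, in free energy (harmonic, 1 atm) at ωB97M-V/def2-TZVP//B3LYP-D3(BJ)/def2-SVP in the gas phase. The treatment of the low modes yields a 34.3 kcal/mol barrier above the separated molecules, in free energy (low modes after Grimme, 1 atm) at ωB97M-V/def2-TZVP//B3LYP-D3(BJ)/def2-SVP in the gas phase. The standard state is the remaining choice, with a 32.1 kcal/mol barrier above the separated molecules, in free energy (harmonic, 1 M) at ωB97M-V/def2-TZVP//B3LYP-D3(BJ)/def2-SVP in the gas phase and a 32.4 kcal/mol barrier above the separated molecules, in free energy (low modes after Grimme, 1 M) at ωB97M-V/def2-TZVP//B3LYP-D3(BJ)/def2-SVP in the gas phase.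

From where is the barrier counted? The two partners also form a complex, and from that minimum the calculation has a 20.0 kcal/mol barrier above the complex of the two partners, in electronic energy at ωB97M-V/def2-TZVP//B3LYP-D3(BJ)/def2-SVP in the gas phase. The same zero in free energy brings a 24.6 kcal/mol barrier above the complex of the two partners, in free energy (harmonic, 1 atm) at ωB97M-V/def2-TZVP//B3LYP-D3(BJ)/def2-SVP in the gas phase. Counted from the complex of the two partners the barrier in electronic energy at B3LYP-D3(BJ)/def2-SVP in the gas phase is 4.4 kcal/mol higher than counted from the separated molecules. The depth of the complex is no sharp number here: in a double-zeta basis close partners borrow each other's basis functions, and that lowers both the complex and the transition state by a few kcal/mol against the separated molecules.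

Where does the step lead? The separated species end with a reaction energy that comes to -31.1 kcal/mol between the separate, relaxed molecules of the two sides, in electronic energy at ωB97M-V/def2-TZVP//B3LYP-D3(BJ)/def2-SVP in the gas phase. The path itself has a reaction energy that comes to -25.9 kcal/mol between the minima at the two ends of the path, in electronic energy at ωB97M-V/def2-TZVP//B3LYP-D3(BJ)/def2-SVP in the gas phase. Beside it stands a reaction energy that comes to -22.2 kcal/mol between the minima at the two ends of the path, in electronic energy at B3LYP-D3(BJ)/def2-SVP in the gas phase. The blind forecast of -15.0 kcal/mol for the reaction energy in electronic energy between the separate, relaxed molecules of the two sides at ωB97M-V/def2-TZVP//B3LYP-D3(BJ)/def2-SVP in the gas phase lies 16.1 kcal/mol over the calculated value.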